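`C[C:7](=[CH2:9])/[C:6](N)=[C:8](\C)O`

A: Take the bonds that have to change. C8-C9 forms, the one new bond of the step. C6-C8 drops to a single bond, C6-C7 rises to a double bond, and C7-C9 drops to a single bond.

B: Show me the atoms in the open chain.

A: The reactant is `C[C:7](=[CH2:9])/[C:6](N)=[C:8](\C)O`. C9 is the methylene end. C7 carries a methyl group, C6 the amino group, and C8 a methyl group and the hydroxyl group. The chain runs C9, C7, C6, C8, so joining its two ends closes a ring.

B: And the product?

A: It is `C[C:7]1=[C:6](N)[C@@:8](C)(O)[CH2:9]1`, a four-membered carbocycle in which C8 has become a stereocentre that keeps both its groups.

B: What do the reacting atoms look like at the saddle point?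

A: There they form a ring of four atoms: C6, C7, C8 and C9. That geometry, and the minima on both sides of it, were optimised at B3LYP-D3(BJ)/def2-SVP in the gas phase. Every other level named below is a single point on those geometries.

B: Then I have two questions. How high is the climb out of the open chain? And by how much does that number move when the level changes while the geometries stay as they are?

A: A convention comes ahead of any energy: barriers are counted from the minimum at the reactant end of the path; unless something else is named they are given in electronic energy, in the gas phase, at B3LYP-D3(BJ)/def2-SVP.

B: Good. Now the barriers, with the geometry's own level at the head of the row.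

A: For this ring closure, on the geometries optimised at B3LYP-D3(BJ)/def2-SVP, the saddle point's and those of the minima on both sides, the barrier in electronic energy above the minimum at the reactant end of the path in the gas phase comes to 37.1 kcal/mol at B3LYP-D3(BJ)/def2-SVP, 37.1 kcal/mol at B3LYP/def2-SVP, 39.1 kcal/mol at M06-2X/def2-TZVP and 37.9 kcal/mol at ωB97M-V/def2-TZVP.

B: Is there a reaction energy to go with the barrier?

A: Yes. The geometry's own level yields a 9.0 kcal/mol reaction energy in electronic energy between the minima at the two ends of the path at B3LYP-D3(BJ)/def2-SVP in the gas phase. Next in the row stands an 8.2 kcal/mol reaction energy in electronic energy between the minima at the two ends of the path at B3LYP/def2-SVP//B3LYP-D3(BJ)/def2-SVP in the gas phase.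

B: And the two levels with the other basis set?

A: One of them returns a 6.7 kcal/mol reaction energy in electronic energy between the minima at the two ends of the path at M06-2X/def2-TZVP//B3LYP-D3(BJ)/def2-SVP in the gas phase. The remaining one has a 5.3 kcal/mol reaction energy in electronic energy between the minima at the two ends of the path at ωB97M-V/def2-TZVP//B3LYP-D3(BJ)/def2-SVP in the gas phase.

B: Back to my second question. Give me the shifts of the barrier against the geometry's own level, in the same order of levels.

A: To begin the row, in electronic energy in the gas phase, the change from B3LYP-D3(BJ)/def2-SVP to B3LYP/def2-SVP//B3LYP-D3(BJ)/def2-SVP moves the barrier, counted from the minimum at the reactant end of the path, by 0.0 kcal/mol, which counts as about the same.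

B: Go on.

A: As for the next level, in electronic energy in the gas phase, the change from B3LYP-D3(BJ)/def2-SVP to M06-2X/def2-TZVP//B3LYP-D3(BJ)/def2-SVP raises the barrier, counted from the minimum at the reactant end of the path, by 1.9 kcal/mol.

B: One is left.

A: For that one, in electronic energy in the gas phase, the change from B3LYP-D3(BJ)/def2-SVP to ωB97M-V/def2-TZVP//B3LYP-D3(BJ)/def2-SVP moves the barrier, counted from the minimum at the reactant end of the path, by 0.8 kcal/mol, which counts as about the same.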